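Look at the reacting atoms in `c1ccc(OC[CH2:1][N+:9]#[C-:5])cc1>>c1ccc(OC[CH2:1][C:5]#[N:9])cc1` as drawn. C1 is a methylene carbon with two hydrogens, its carbon neighbour is a second methylene, and that second methylene carries the ether oxygen of the phenoxy group. As drawn, from left to right, this step is a rearrangement of an isocyanide to a nitrile.

Left side, `[C-:5]#[N+:9][CH2:1]COc1ccccc1`: a two-carbon chain with the phenoxy group at one end and an isocyano group at the other. Note the attachment: N9 is the atom bonded to C1 and carries a formal plus charge, while C5 is the terminal atom and carries a formal minus charge, with a triple bond between these two atoms. Right side, `[N:9]#[C:5][CH2:1]COc1ccccc1`: a two-carbon chain with the phenoxy group at one end and a cyano group at the other. Here C5 is the atom attached to the chain and N9 is terminal, again with a triple bond between them, and neither atom has a formal charge. Both molecules have identical atom counts. Bond bookkeeping: C1-C5 forms and C1-N9 breaks, one bond each, and C1 is an end of both.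

Each reaction energy is taken between the reactant and the product, each at its lowest located minimum; one set of geometries, optimised at B3LYP-D3(BJ)/def2-SVP, serves both levels; the energies are electronic, in the gas phase. From B3LYP-D3(BJ)/def2-SVP to ωB97M-V/def2-TZVP this step's reaction energy goes from -20.5 kcal/mol to -20.9 kcal/mol; that is a shift of -0.4 kcal/mol. In this class, with 192 steps counted, shifts run from -0.6 kcal/mol to -0.3 kcal/mol in eight cases of ten, with a median of -0.5 kcal/mol; this step is among those counted and lies inside that span. Given a further step of the class, the estimate of the reaction energy at ωB97M-V/def2-TZVP is the value at B3LYP-D3(BJ)/def2-SVP less 0.5 kcal/mol, give or take 0.2 kcal/mol, that span's farthest reach from its median; that margin is on the change of level alone. Applied to this step, the rule turns -20.5 kcal/mol into -21.0 kcal/mol (less 0.5 kcal/mol), against -20.9 kcal/mol at ωB97M-V/def2-TZVP, 0.1 kcal/mol away, inside the margin.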